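`C[CH2:8][C@H:2](CC(F)F)[N+:3](C)(C)[O-:9]`

C2 of the amine oxide `C[CH2:8][C@H:2](CC(F)F)[N+:3](C)(C)[O-:9]` carries one hydrogen, a difluoroethyl group with both fluorines on its terminal carbon, and the cationic nitrogen N3, which bears two methyl groups and the anionic oxygen O9. C8, the neighbour of C2, carries a methyl group and two hydrogens, of which H8 is the one that reacts. The whole reaction is drawn as `C[CH2:8][C@H:2](CC(F)F)[N+:3](C)(C)[O-:9]>>C/[CH:8]=[CH:2]/CC(F)F.C[N:3](C)[OH:9]`. As drawn, from left to right, this step is a Cope elimination. The single reactant gives two products, the alkene `C/[CH:8]=[CH:2]/CC(F)F` and the hydroxylamine `C[N:3](C)[OH:9]`. H8 passes from C8 to O9: the H8-C8 bond breaks and the H8-O9 bond forms. The C2-N3 bond also breaks, which detaches the nitrogen from the carbon chain. C8-C2 rises to a double bond, and each of the two carbons is left with one hydrogen. In the alkene, the methyl group on C8 and the difluoroethyl group on C2 stand trans across that double bond. Both formal charges vanish: N3 becomes a neutral amine nitrogen and O9 a hydroxyl oxygen. The stereocentre drawn at C2 of the reactant is gone. Barriers are heights above the reactant at its lowest located minimum; nothing was optimised in a solvent model: the gas-phase geometries are kept, and the energy in such a model is computed on them as they are; all barriers rest on electronic energies from B3LYP-D3(BJ)/def2-SVP. This step has a barrier of 18.7 kcal/mol in the gas phase and one of 23.3 kcal/mol in a conductor-like polarizable continuum model of acetonitrile: a change of +4.6 kcal/mol. With 86 steps of this class counted, the same change of medium shifts the barrier by +4.5 kcal/mol in the median, and by +2.5 kcal/mol to +5.6 kcal/mol in eight of ten; this step is one of the counted; it lies within that span. Should a further step of the class come up, the barrier in the gas phase plus 4.5 kcal/mol serves as the estimate of the one in the conductor-like model of acetonitrile; the margin on that is 2.0 kcal/mol, the farthest that the span runs from its median; the margin is as wide as the shift scatters in the class and says nothing of a model's accuracy. Carried out on this step, the rule gives 18.7 kcal/mol plus 4.5 kcal/mol, that is 23.2 kcal/mol, and the calculation in the conductor-like model of acetonitrile has 23.3 kcal/mol; the two lie 0.1 kcal/mol apart, inside the margin; the barrier in the gas phase, left as it is, lies 4.6 kcal/mol from the value computed in the conductor-like model of acetonitrile. With the geometries unchanged, a better level, ωB97M-V/def2-TZVP, gives this step a gas-phase barrier of 26.6 kcal/mol.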